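Bonds to make, bonds to break: the labels for both stand in the reaction as drawn, `C1CC1[C:3](C1CC1)=[S+:4][O-:7].C[C:1]#[C:5]Br>>C[C:1]1=[C:5](Br)[O:7][S:4][C:3]1(C1CC1)C1CC1`. The step drawn here, read from left to right, is a 1,3-dipolar cycloaddition of a sulfine (a thiocarbonyl oxide) to an alkyne. Two bonds have to be made, C3-C1 and O7-C5, and no bond has to be broken outright. C3-S4 drops to a single bond, and C1-C5 drops from a triple to a double bond.

Take the sulfine partner, `[O-:7][S+:4]=[C:3](C1CC1)C1CC1`, to begin with. Its carbon, C3, is double-bonded to S4, and S4 carries O7. As drawn, S4 has a formal positive charge and O7 a formal negative charge. C3 has no hydrogen on it: it bears two cyclopropyl groups, each a three-membered ring joined through one of its carbons. The alkyne partner, `C[C:1]#[C:5]Br`, is a propyne capped with bromine. Its triple bond runs between C1 and C5; C1 bears a methyl group and C5 bears the bromine, and neither alkyne carbon has a hydrogen.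

The three-atom unit C3, S4, O7 meets the alkyne at both of its ends: C3 bonds to C1, the carbon with the methyl group, and O7 bonds to C5, the carbon with the bromine. At the saddle point the reacting atoms form a ring of five atoms.

The product, `C[C:1]1=[C:5](Br)[O:7][S:4][C:3]1(C1CC1)C1CC1`, has a new five-membered ring and no formal charges. C3 is now a saturated carbon holding both cyclopropyl groups, and C5 bears the bromine and O7.

On geometries from B3LYP-D3(BJ)/def2-SVP throughout: electronic energies in the gas phase, with barriers from the separated molecules. Between M06-2X/def2-TZVP and ωB97M-V/def2-TZVP this step's barrier moves by -1.3 kcal/mol: from 28.3 kcal/mol to 27.0 kcal/mol. In its class, 511 steps computed alike, the same change comes to -0.5 kcal/mol in the median and to between -1.1 kcal/mol and +0.2 kcal/mol in eight of ten: this step lies under the lower end of that span. Between M06-2X/def2-TZVP and ωB97M-V/def2-TZVP the class's median move is small, -0.5 kcal/mol: on a next step of this class computed alike it is the allowance that counts: 0.7 kcal/mol around the barrier at M06-2X/def2-TZVP with the median added, as in eight of ten or more of these steps. Held against this step: the sum, 27.8 kcal/mol, lies 0.8 kcal/mol from the barrier at ωB97M-V/def2-TZVP, 27.0 kcal/mol: outside the allowance.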